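I start at the reactant end of the path, where every bond still stands as drawn. The whole step is this: `CC(C)[C:7]#[N+:9][O-:3].CO[C:5]#[CH:6]>>CO[c:5]1[c:7](C(C)C)[n:9][o:3][cH:6]1`. The step drawn here, read from left to right, is a 1,3-dipolar cycloaddition of a nitrile oxide to an alkyne.

The nitrile oxide comes first. C7 carries the isopropyl group and is triple-bonded to N9. N9 has the positive formal charge. O3 is bonded to N9 and has the negative formal charge. So the chain C7, N9, O3 has two ends, C7 and O3.

Now the alkyne. C5 carries the methoxy group through its oxygen. C5 is triple-bonded to C6, and C6 carries the one hydrogen. So this unit has two ends as well, C5 and C6.

I match these ends against the drawn product. C7 is bonded to C5 there, and O3 is bonded to C6. Those are the two bonds that must form: C7-C5 and O3-C6. I count the ring of the drawn product: C5, C7, N9, O3, C6. That makes five atoms. The methoxy group stays on C5 and the isopropyl group stays on C7, so these two groups stand on neighbouring ring atoms. C7-N9 and C5-C6 are triple bonds on the left and ring bonds on the right.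

The drawing settles the connections. It leaves the numbers open: where the transition state lies, how far the forming bonds have come there, and how high the barrier is. I fix my terms now.

What follows is electronic energy at B3LYP-D3(BJ)/def2-SVP in the gas phase wherever nothing else is named, with each barrier counted from the complex of the two partners. The bond orders are of Wiberg's kind, in the IAO basis and the charges are IAO charges. The path has a single stage.

Where does the transition state lie? The transition state is reached at 23% of the stretch of the path in which the bonds change.

How far have the two forming bonds come at the transition state? The two forming bonds have made 20% of their change in bond order at the transition state, on average: by that measure (under 40% early, over 60% late) it is early; where it lies on the way, in per cent of the stretch, is another measure.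

I look at C7 and C5, and at O3 and C6. In the calculation, 24% into the stretch of the path in which the bonds change, the electronic energy at B3LYP-D3(BJ)/def2-SVP in the gas phase stands at 15.2 kcal/mol above the complex of the two partners; C7-C5 is 2.17 Å long (bond order 0.28), O3-C6 is 2.39 Å long (0.21).

How high is that saddle point? The calculation gives a barrier of 15.2 kcal/mol in electronic energy above the complex of the two partners at B3LYP-D3(BJ)/def2-SVP in the gas phase. The same geometry also carries a barrier of 18.9 kcal/mol in electronic energy above the complex of the two partners at ωB97M-V/def2-TZVP//B3LYP-D3(BJ)/def2-SVP in the gas phase.

I turn to C7-C5 and O3-C6 again. On the computed path, 98% into the stretch of the path in which the bonds change, the electronic energy at B3LYP-D3(BJ)/def2-SVP in the gas phase stands at 66.8 kcal/mol below the complex of the two partners; C7-C5 is 1.48 Å long (bond order 1.12), O3-C6 is 1.48 Å long (1.03).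

I note that the path goes on beyond the point at 98% of that stretch: the energy there is still 12.9 kcal/mol above the minimum at the product end of the path. The whole path carries a reaction energy of -79.7 kcal/mol in electronic energy between the minima at the two ends of the path at B3LYP-D3(BJ)/def2-SVP in the gas phase.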